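We start from the drawing, `C[C:1]#[N+:8][S-:7].N#CC[N:4]=[CH2:3]>>C[C:1]1=[N:8][S:7][CH2:3][N:4]1CC#N`, and mark the bonds on it. C1-N4 forms and S7-C3 forms. C1-N8 drops from a triple to a double bond, and N4-C3 drops to a single bond. The step drawn here, read from left to right, is a 1,3-dipolar cycloaddition of a nitrile sulfide to an imine. Partner A is `C[C:1]#[N+:8][S-:7]`, which bears C1, S7 and N8, and partner B is `[CH2:3]=[N:4]CC#N`, which bears C3 and N4.

Let us look at what sits on the reacting atoms. C1 carries a methyl group, S7 bears the formal negative charge and N8 the formal positive one. On the other molecule, C3 is a bare methylene end, and N4 carries a methylene group with a cyano group on it. The product is a five-membered ring.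

So we have questions for the board. How long are the two new bonds at the saddle point? Does one of them run ahead of the other? Which partner gives electrons to which, and what does it cost to bend each into shape?

The optimised structure has 2.09 Å for C1-N4 and 2.65 Å for S7-C3 at the transition state. It has a single imaginary frequency of 313i cm-1. Which bond carries the motion in that mode? Of the stretching of the two forming bonds in the imaginary mode, C1-N4 makes up 77%.

The two distances join different pairs of atoms, and we need a common measure. By bond order is meant the Wiberg bond order in the IAO basis, by charge the IAO charge, at B3LYP-D3(BJ)/def2-SVP. On that measure we read C1-N4 with a bond order of 0.30 at the transition state and S7-C3 with a bond order of 0.29. The two drawn multiple bonds show C1-N8 with a bond order of 2.23 and N4-C3 with a bond order of 1.67. How far has each new bond come? C1-N4 has made 27% of its change in bond order, and S7-C3 has made 29% of its change in bond order. At the transition state, S7-C3 and C1-N4 are about equally far along. The saddle point is early.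

Now energies come onto the board, and the level is B3LYP-D3(BJ)/def2-TZVP//B3LYP-D3(BJ)/def2-SVP in the gas phase and the energies are given in electronic energy, unless something else is named; a barrier is counted from the separated molecules.

Which way do the electrons go? There are two orbital pairings to compare. The gap from the HOMO of partner A to the LUMO of partner B at B3LYP-D3(BJ)/def2-SVP, 4.6 eV, is smaller than the gap from the HOMO of partner B to the LUMO of partner A at B3LYP-D3(BJ)/def2-SVP, 7.6 eV. The charge count reads the same way round: partner A has given up 0.04 e of charge at the transition state, and partner B has taken up 0.04 e of charge at the transition state.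

What does the bending cost? The electronic distortion energy of partner B at B3LYP-D3(BJ)/def2-SVP in the gas phase, 3.8 kcal/mol, is smaller than that of partner A, 16.2 kcal/mol. On the other side of the ledger we write an electronic interaction energy of -23.5 kcal/mol between the two distorted partners at the transition state at B3LYP-D3(BJ)/def2-SVP in the gas phase.

How high is the step? The calculation gives a barrier of -0.5 kcal/mol in electronic energy above the separated molecules at B3LYP-D3(BJ)/def2-TZVP//B3LYP-D3(BJ)/def2-SVP in the gas phase. Beside it we write a barrier of 9.5 kcal/mol in electronic energy above the complex of the two partners at B3LYP-D3(BJ)/def2-TZVP//B3LYP-D3(BJ)/def2-SVP in the gas phase. The minus sign means that the saddle point lies below the separated molecules, which first bind to a complex 10.0 kcal/mol below them.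

Where does the step end? The path closes with a -39.8 kcal/mol reaction energy in electronic energy between the separate, relaxed molecules of the two sides at B3LYP-D3(BJ)/def2-TZVP//B3LYP-D3(BJ)/def2-SVP in the gas phase. B3LYP-D3(BJ)/def2-TZVP puts this step's reaction energy too high: on the same geometries ωB97M-V/def2-TZVP gives -48.8 kcal/mol.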